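`[BH3-:3][NH3+:4].COC(OC)[CH:9]=[O:7]`

Two bonds have to be made, H4-O7 and H3-C9, and two have to be broken, H4-N4 and B3-H3. That is the bare inventory, and a sceptic starts by checking it against the drawings. On the left stand `[BH3-:3][NH3+:4]` and `COC(OC)[CH:9]=[O:7]`; on the right stand `[BH2:3][NH2:4]` and `COC(OC)[CH2:9][OH:7]`. H3 is bonded to B3 on the left and to C9 on the right. H4 is bonded to N4 on the left and to O7 on the right. C9 carries O7 by a double bond in the drawing on the left, and on the right C9-O7 drops to a single bond. The formal charges go as well: B3 is drawn negative and N4 positive on the left, and both are drawn neutral on the right. Each of the two hydrogens thus changes its partner atom, and the two methoxy groups on the carbon next to C9 stand outside the list of changing bonds.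

The step drawn here, read from left to right, is a transfer of two hydrogens from an amine borane to a carbonyl group.

What has to be known next? How high is the barrier? Where on the path does the transition state stand? And how do the four bonds change along the path? Each needs a number, and each number needs a convention.

Energies come first. The level is B3LYP-D3(BJ)/def2-SVP in the gas phase and the energies are given in electronic energy, unless something else is named; a barrier is counted from the complex of the two partners. The bonds need a measure too, and the bond orders are of Wiberg's kind, in the IAO basis and the charges are IAO charges.

With those two conventions in hand, the place to look is the saddle point, and the atoms to look at are the two hydrogens: the distances from H4 to N4 and to O7, and from H3 to B3 and to C9. Where on the path does that point lie? The transition state lies at 55% of the stretch of the path in which the bonds change. What do the four bonds look like there, and what energy does the point carry? 55% into the stretch of the path in which the bonds change, the electronic energy at B3LYP-D3(BJ)/def2-SVP in the gas phase stands at 8.3 kcal/mol above the complex of the two partners; H4-O7 is 1.40 Å long (bond order 0.27), H3-C9 is 1.39 Å long (0.42), H4-N4 is 1.13 Å long (0.62), B3-H3 is 1.37 Å long (0.51).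

How high is the barrier of the step, then? The calculation assigns the step an 8.3 kcal/mol barrier in electronic energy above the complex of the two partners at B3LYP-D3(BJ)/def2-SVP in the gas phase. Beside it stands a 12.3 kcal/mol barrier in electronic energy above the complex of the two partners at ωB97M-V/def2-TZVP//B3LYP-D3(BJ)/def2-SVP in the gas phase.

Does the saddle point come early or late? Judged by how far the bond changes have come, the transition state is early.

That leaves the question of timing, and for it the whole stretch has to be consulted. Do the bonds change together or one after the other? Along the path the bonds change in one stage. A finer test asks where each bond reaches its midpoint. For the two bonds at H4, H4-O7 is half changed at 61% of the stretch of the path in which the bonds change, and H4-N4 is half changed at 61% of that stretch. For the two bonds at H3, H3-C9 is half changed at 57% of that stretch, and B3-H3 is half changed at 56% of that stretch.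

The saddle point allows a further check, with B3-H3 as the yardstick. How do the other three bonds stand against it there? At the transition state, H4-O7 is less advanced than B3-H3, and at the transition state, H4-N4 is less advanced than B3-H3. At the transition state, B3-H3 and H3-C9 are about equally far along.

What has to be known now is what remains of the bonds being lost, and what stands of the bonds being made, at a point further on. The same four distances and bond orders have to be read again. 97% into the stretch of the path in which the bonds change, the electronic energy at B3LYP-D3(BJ)/def2-SVP in the gas phase stands at 12.9 kcal/mol below the complex of the two partners; H4-O7 is 0.98 Å long (bond order 0.78), H3-C9 is 1.11 Å long (0.87), H4-N4 is 1.81 Å long (0.09), B3-H3 is 1.92 Å long (0.06). The point at 97% of that stretch is not the path's end: its energy stands 9.5 kcal/mol above the minimum at the product end of the path. The step as a whole has a reaction energy in electronic energy between the minima at the two ends of the path at B3LYP-D3(BJ)/def2-SVP in the gas phase that comes to -22.4 kcal/mol.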